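The forecaster looked at one drawing: `N#C[C:2]([CH:6]=[CH2:8])=[CH2:3].CCOC(=O)[C:9]#[CH:4]>>CCOC(=O)[C:9]1=[CH:4][CH2:8][CH:6]=[C:2](C#N)[CH2:3]1`.

The forecaster thought the ester on C9 should make the alkyne a good acceptor. It reasoned that the cyano group on C2 also withdraws electrons, so the diene should be a weak donor and the pairing should be mismatched. It argued that the linear triple bond must bend on the way to the ring. The forecaster reasoned that two molecules coming together should also lose translational and rotational entropy. The forecaster judged that these costs should set its figure for the free-energy barrier.

The forecaster then turned to the two ends of the alkyne. It thought that the ester-bearing carbon C9 should be the more polarized and more substituted end. It expected C3-C9 to be the longer of the two forming bonds at the transition state, and C8-C4 should be the shorter. The forecaster assumed a figure for each distance along those lines.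

The forecaster pictured both new bonds only partly formed at the saddle point. It pictured the diene only partly flattened toward the ring. It assumed that the step would release free energy, and it concluded that the transition state would be central.

As drawn, from left to right, this step is a Diels-Alder reaction with an alkyne as the dienophile.

Turning an acyl group about its bond to the alkyne carbon can give more than one saddle point, and only one of them is given here, so its barrier is not shown to be the lowest; in a check of twelve reactions of ester and ketone alkynes (b3lyp-d3bj with def2-svp, three starts each, one group turned) two or three were found, the next about as high as the lowest on ten.

Partner A is `[CH2:8]=[CH:6][C:2](=[CH2:3])C#N`, which bears C2, C3, C6 and C8, and partner B is `[CH:4]#[C:9]C(=O)OCC`, which bears C4 and C9.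

Before any number, a plain reading of the drawing helps. C3 and C8 are the two methylene ends of the diene, and C2 and C6 are its inner carbons. C4 is the alkyne carbon that carries hydrogen, and C9 is the one that carries the ester group. C8 joins C4 and C3 joins C9, so a six-membered ring closes. In the drawn product C6-C2 rises to a double bond, C8-C6 and C2-C3 drop to single bonds, and the triple bond C4-C9 ends as a double bond. Each of C3 and C8 sits between the two ring double bonds as a methylene carbon. The ester group stays on C9 and the cyano group stays on C2.

The path runs in one stage.

Start with the geometry of the saddle point, the part a chemist can most easily picture. On the hydrogen-bearing alkyne carbon, the optimised structure has a C8-C4 distance of 2.23 Å at the transition state. The forecast of 2.18 Å for C8-C4 is 0.05 Å shorter than the calculated value and counts as a hit. At the ester-bearing carbon stands a C3-C9 distance of 2.35 Å. The forecast of 2.32 Å for C3-C9 is 0.03 Å shorter than the calculated value and counts as a hit. Set side by side, C3-C9 at the transition state, 2.35 Å, is longer than C8-C4, 2.23 Å. Once the ring is closed, the two bonds have settled at a C8-C4 distance of 1.50 Å at the product end of the path and a C3-C9 distance of 1.51 Å.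

The energy comes next, at the point where a chemist wants to know what the step will cost. Unless something else is named, barriers are counted from the separated molecules and given in free energy (low modes after Grimme, 1 atm), in the gas phase, at ωB97M-V/def2-TZVP//B3LYP-D3(BJ)/def2-SVP. Taking the saddle point apart into its two distorted partners is a useful check on where that cost sits. The electronic distortion energy of partner A at B3LYP-D3(BJ)/def2-SVP in the gas phase, 15.2 kcal/mol, is larger than that of partner B, 9.5 kcal/mol. The 15.2 kcal/mol of electronic energy to distort partner A, the 9.5 kcal/mol of electronic energy to distort partner B and the electronic interaction energy of -13.2 kcal/mol between them add up to the barrier of 11.5 kcal/mol in electronic energy above the separated molecules at B3LYP-D3(BJ)/def2-SVP in the gas phase. For the whole step the calculation has a reaction energy of -52.9 kcal/mol between the separate, relaxed molecules of the two sides, in free energy (low modes after Grimme, 1 atm) at ωB97M-V/def2-TZVP//B3LYP-D3(BJ)/def2-SVP in the gas phase. The figure to plan with is a barrier of 31.9 kcal/mol above the separated molecules, in free energy (low modes after Grimme, 1 atm) at ωB97M-V/def2-TZVP//B3LYP-D3(BJ)/def2-SVP in the gas phase. The blind forecast of 30.0 kcal/mol for the barrier in free energy (low modes after Grimme, 1 atm) above the separated molecules at ωB97M-V/def2-TZVP//B3LYP-D3(BJ)/def2-SVP in the gas phase lies 1.9 kcal/mol under the calculated value and counts as a hit.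

Last comes the look of the saddle point, meaning where it stands between the two ends of the path. The bond orders are of Wiberg's kind, in the IAO basis, at B3LYP-D3(BJ)/def2-SVP. The forming bonds show a C8-C4 bond order of 0.32 at the transition state and a C3-C9 bond order of 0.25. The chain of partner A shows a C6-C2 bond order of 1.26, a C8-C6 bond order of 1.57 and a C2-C3 bond order of 1.52. Partner B shows a C4-C9 bond order of 2.50. C8-C4 has made 31% of its change in bond order, and C3-C9 has made 25% of its change in bond order. On average the two forming bonds stand at 28% of their change in bond order. The blind forecast that the transition state would be central does not hold: the saddle point is early.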